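The problem as it is set: for the step `CC(C)([C:2]#[C:5][CH3:7])[OH:8]>>CC1(C)[C:2](=[C:5]=[CH2:7])[O:8]1.[H][H]`, how high is the barrier above the reactant, and which of the two forming bonds, H7-H8 or C2-O8, is further along at the transition state? The answer is wanted in the following convention. Bond orders (Wiberg, IAO basis) and IAO charges are ours, at B3LYP-D3(BJ)/def2-SVP on the geometries of the data set of Grambow, Pattanaik and Green, as is any energy named at that level. The saddle point and the energies at B97-D3/def2-mSVP are that set's own: enthalpies in the gas phase, each side as the set optimised it, the molecules of a side together as one complex. The set checked that the motion of the imaginary mode fits the bonds that change, and it reports no path followed down from the saddle point.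

The solution begins with the drawn structures. In the reactant `[CH3:7][C:5]#[C:2]C(C)(C)[OH:8]`, O8 carries H8, and the methyl carbon C7 at the other side of the alkyne carries H7. In the products, H8 and H7 are bonded to each other, and O8 is bonded to C2 in a three-membered ring. The drawing thus demands that C7-H7 breaks and O8-H8 breaks, while H7-H8 forms and C2-O8 forms. The reacting atoms C2, C5, C7, H7, H8 and O8 make up a ring of six atoms at the transition state.

The forecaster reasoned that two bonds to hydrogen are given up for a hydrogen molecule and a carbon-oxygen bond confined to a small ring. It expected a very costly step, because the bond between the hydrogens should appear only once both donor bonds are well stretched. The forecaster judged the bond from carbon to hydrogen the harder one to break and expected it to be well stretched. The polar bond from oxygen to hydrogen should, in the forecaster's view, be stretched somewhat less.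

For the height, the calculation gives a barrier above the reactant that comes to 80.4 kcal/mol. On the barrier: the blind forecast of 78.0 kcal/mol for the barrier was 2.4 kcal/mol too low. The two sides differ by a 33.8 kcal/mol reaction energy. The way back faces a 46.6 kcal/mol reverse barrier above the products' complex.

For the geometry, the calculation gives 0.85 Å for H7-H8 and 2.13 Å for C2-O8 and 1.79 Å for C7-H7 and 1.53 Å for O8-H8 at the transition state. On the breaking bond at carbon: the forecast of 1.42 Å for C7-H7 was 0.37 Å too short. On the breaking bond at oxygen: the forecast of 1.22 Å for O8-H8 was 0.31 Å too short.

The remaining question concerns the two forming bonds. By the calculation, H7-H8 has made 65% of its change in bond order, and C2-O8 has made 32% of its change in bond order. The bond order of H7-H8 at the transition state, 0.64, is larger than that of C2-O8, 0.33.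

In short: a barrier of 80.4 kcal/mol above the reactant at B97-D3/def2-mSVP; H7-H8 further along than C2-O8 at the transition state.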